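What the forecaster saw first was a boron-hydrogen bond and a carbon-carbon triple bond, drawn as `CC(C)(c1ccco1)[C:1]#[CH:7].C[BH:2]C>>CC(C)(c1ccco1)/[CH:1]=[CH:7]/[B:2](C)C`. As drawn, from left to right, this step is a hydroboration of an alkyne by a free monomeric borane, boron and hydrogen adding to one side over four centres. Partner A is `[CH:7]#[C:1]C(C)(C)c1ccco1`, which bears C1 and C7, and partner B is `C[BH:2]C`, which bears B2 and H2.

Which atoms take part? C7 is the terminal carbon of the triple bond and carries one hydrogen. C1 is the inner carbon, joined to a quaternary carbon that bears two methyl groups and a furan ring. B2 carries two methyl groups and H2. The drawing asks for two new bonds, C7-B2 and C1-H2, and for the loss of B2-H2.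

What barrier should such a pair meet? The forecaster reasoned that electrophilic boron should coordinate the triple bond readily. The forecaster argued that no dimer would have to break up first. That should ease the climb from the separated molecules.

What should the changing bonds look like at the top of that climb? The forecaster expected the carbon-boron bond to run ahead of the hydrogen transfer. C7-B2 should stand close to its final value at the transition state. C1-H2 should still be long.

And where on the path should that point lie? The forecaster argued that B2-H2 and a pi bond would be traded for stronger bonds. The step should therefore release much energy. With the bonds only partly made, the transition state should lie early on the path. The forecaster pictured a geometry nearer a complex of the two partners than the product.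

Now the calculation, beginning with the shape of the path. Along the path the bonds change in one stage. Its saddle point has a single imaginary frequency of 222i cm-1. What moves in that mode? Of the stretching of the three forming and breaking bonds in the imaginary mode, C1-H2 makes up 80%. Of the stretching of the three forming and breaking bonds in the imaginary mode, C7-B2 makes up 20%.

How long is the new carbon-boron contact at that point? The optimised structure has C7-B2 measuring 1.81 Å at the transition state. The forecast of 1.75 Å for C7-B2 is 0.06 Å shorter than the calculated value and counts as a hit. The other end of this bond's journey comes with C7-B2 measuring 1.56 Å at the product end of the path.

The hydrogen's new partner is the next question. The same structure has C1-H2 measuring 1.93 Å at the transition state. The forecast of 1.55 Å for C1-H2 is 0.38 Å shorter than the calculated value. The path ends with C1-H2 measuring 1.10 Å at the product end of the path. The bond that breaks shows B2-H2 measuring 1.21 Å at the reactant end of the path and then B2-H2 measuring 1.24 Å at the transition state.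

How high is the pass between the two sides? Unless something else is named, an energy here is an electronic energy at ωB97M-V/def2-TZVP on geometries from B3LYP-D3(BJ)/def2-SVP in the gas phase, and a barrier is counted from the separated molecules. The calculation opens with a 4.7 kcal/mol barrier in electronic energy above the complex of the two partners at ωB97M-V/def2-TZVP//B3LYP-D3(BJ)/def2-SVP in the gas phase. Next comes a -0.1 kcal/mol barrier in electronic energy above the separated molecules at ωB97M-V/def2-TZVP//B3LYP-D3(BJ)/def2-SVP in the gas phase. The blind forecast of 10.0 kcal/mol for the barrier in electronic energy above the separated molecules at ωB97M-V/def2-TZVP//B3LYP-D3(BJ)/def2-SVP in the gas phase lies 10.1 kcal/mol over the calculated value. The minus sign means that the saddle point lies below the separated molecules, which first bind to a complex 4.8 kcal/mol below them.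

What does the whole step release? The two ends of it are separated by a reaction energy of -51.4 kcal/mol in electronic energy between the separate, relaxed molecules of the two sides at ωB97M-V/def2-TZVP//B3LYP-D3(BJ)/def2-SVP in the gas phase.

What does the geometry of the saddle point cost each partner? The electronic distortion energy of partner B at B3LYP-D3(BJ)/def2-SVP in the gas phase, 18.3 kcal/mol, is larger than that of partner A, 6.3 kcal/mol. Against that cost the calculation sets an electronic interaction energy of -25.7 kcal/mol between the two distorted partners at the transition state at B3LYP-D3(BJ)/def2-SVP in the gas phase.

Which way does charge move on the way up? Two terms need fixing here. By bond order is meant the Wiberg bond order in the IAO basis, by charge the IAO charge, at B3LYP-D3(BJ)/def2-SVP. Among the frontier orbitals, the gap from the HOMO of partner A to the LUMO of partner B at B3LYP-D3(BJ)/def2-SVP, 5.5 eV, is smaller than the gap from the HOMO of partner B to the LUMO of partner A at B3LYP-D3(BJ)/def2-SVP, 8.4 eV. Partner A has given up 0.26 e of charge at the transition state, and partner B has taken up 0.26 e of charge at the transition state. The boron atom has 0.21 e on B2 at the reactant end of the path and then 0.03 e on B2 at the transition state.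

How far has each bond come at the saddle point? The optimised structure has C7-B2 with a bond order of 0.51, C1-H2 with a bond order of 0.09 and B2-H2 with a bond order of 0.80. C7-B2 stands at 46% of its change in bond order. C1-H2 stands at 9% of its change in bond order, and B2-H2 stands at 17% of its change in bond order. On average the three forming and breaking bonds stand at 24% of their change in bond order. The calculation assigns this point a synchronicity of 0.55 at the transition state.

Where on the path, then, does the transition state lie? The blind forecast that the transition state would be early holds: the transition state is early.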